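How high is the climb to close this ring? I start from the drawing: `CC[CH:8]=[N+:1]=[N-:6].CC(C)N(C)[C:5]#[N:4]>>CC[C@@H:8]1[N:1]=[N:6][N:4]=[C:5]1N(C)C(C)C`. The step drawn here, read from left to right, is a 1,3-dipolar cycloaddition of a diazo compound to a cyano group. Partner A is `CC[CH:8]=[N+:1]=[N-:6]`, which bears N1, N6 and C8, and partner B is `CC(C)N(C)[C:5]#[N:4]`, which bears N4 and C5.

I read partner A first. C8 carries an ethyl group and one hydrogen. It is joined to N1, and N1 is joined to N6. N1 carries the formal plus charge and N6 the formal minus charge. Now partner B. C5 is triple-bonded to N4, and C5 also carries a nitrogen with a methyl group and an isopropyl group. In the product, C8, N1, N6, N4 and C5 make up one ring of five atoms. Two bonds form: C8-C5 and N6-N4. C8-N1 drops to a single bond. C5-N4 drops to a double bond.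

I have four questions now. Do the two new bonds change in one stage or in two? Which of them has come further at the saddle point? Which partner gives electrons? What does it cost to bend each partner into shape?

I go to the saddle point. The optimised structure has a single imaginary frequency of 393i cm-1, and it shows lengths of 2.07 Å for C8-C5 and 2.32 Å for N6-N4 at the transition state. I hold these against the finished ring, with a C8-C5 distance of 1.51 Å at the product end of the path and an N6-N4 distance of 1.40 Å.

Distances are one measure. I want bond orders too. By bond order is meant the Wiberg bond order in the IAO basis, by charge the IAO charge, at B3LYP-D3(BJ)/def2-SVP. In the calculation, C8-C5 stands at 40% of its change in bond order at the transition state, and N6-N4 stands at 23% of its change in bond order. C8-C5 is further along than N6-N4 at the transition state. I check the imaginary mode as well: C8-C5 makes up 72% of the stretching of the two forming bonds in the imaginary mode. Along the path the bonds change in one stage. On where it lies, the saddle point is early.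

Next come the bonds already drawn in the reactants. The saddle point holds C8-N1 with a bond order of 1.20 at the transition state, C5-N4 with a bond order of 2.38 and N1-N6 with a bond order of 2.37.

Which way do the electrons go? Partner A has given up 0.20 e of charge at the transition state, and partner B has taken up 0.20 e of charge at the transition state.

Back to my opening question. What follows is electronic energy at M06-2X/def2-TZVP on geometries from B3LYP-D3(BJ)/def2-SVP in the gas phase, with each barrier counted from the separated molecules, wherever nothing else is named. The climb comes out as a barrier of 21.7 kcal/mol at M06-2X/def2-TZVP//B3LYP-D3(BJ)/def2-SVP in the gas phase, in electronic energy, above the separated molecules.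

Now the bending. The 18.6 kcal/mol of electronic energy to distort partner A, the 15.5 kcal/mol of electronic energy to distort partner B and the electronic interaction energy of -18.0 kcal/mol between them add up to the barrier of 16.1 kcal/mol in electronic energy above the separated molecules at B3LYP-D3(BJ)/def2-SVP in the gas phase.

Where does the step end? The two sides stand apart by a reaction energy of -23.5 kcal/mol at M06-2X/def2-TZVP//B3LYP-D3(BJ)/def2-SVP in the gas phase, in electronic energy, between the separate, relaxed molecules of the two sides.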